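`c1ccc([C:3]#[N+:4][CH2-:9])cc1.N#CC[CH:8]=[CH2:1]>>N#CC[C@H:8]1[CH2:9][N:4]=[C:3](c2ccccc2)[CH2:1]1`

`c1ccc([C:3]#[N+:4][CH2-:9])cc1.CO[CH:8]=[CH2:1]>>CO[C@H:8]1[CH2:9][N:4]=[C:3](c2ccccc2)[CH2:1]1`

Each of the two reactions drawn here, read from left to right, is a 1,3-dipolar cycloaddition of a nitrile ylide to an alkene.

The nitrile ylide is the same in the cyanomethyl member and the methoxy member: a phenyl ring stands on C3, C3 is joined to N4 by a triple bond as drawn, and N4 is joined to the methylene carbon C9, with the formal positive charge on N4 and the formal negative charge on C9. The partner in each member is a monosubstituted alkene, whose double bond runs from the unsubstituted methylene end C1 to C8, which carries one hydrogen and the varied group. Two bonds form in both reactions, C3-C1 and C9-C8, and none is drawn as breaking. C1-C8 drops to a single bond. The triple bond of the ylide appears as a double bond in each product. The one group that differs stands on C8, an atom that gains a bond: in the cyanomethyl member a methylene carbon bonded to C8 carries a cyano group, and in the methoxy member an oxygen bonded to C8 carries a methyl group. Each product holds a five-membered ring of four carbons and one nitrogen. That ring runs C1, C3, N4, C9, C8, with the phenyl ring on C3 and the varied group on C8, a stereocentre as drawn.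

The energies at both levels rest on the geometries optimised at B3LYP-D3(BJ)/def2-SVP; every barrier below is an electronic energy in the gas phase; at 1.0 kcal/mol or less a gap counts as too close to call; a barrier means, for both members, the height above the separated molecules.

At M06-2X/def2-TZVP one finds a barrier of 4.9 kcal/mol for the cyanomethyl member and of 11.6 kcal/mol for the methoxy member; between the two lies a gap of 6.7 kcal/mol, the cyanomethyl member being the lower.

At ωB97M-V/def2-TZVP the barrier is 5.2 kcal/mol for the cyanomethyl member and 11.4 kcal/mol for the methoxy member: the cyanomethyl member has the lower barrier, by 6.2 kcal/mol.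

From M06-2X/def2-TZVP to ωB97M-V/def2-TZVP the cyanomethyl member's barrier moves by +0.3 kcal/mol and the methoxy member's by -0.2 kcal/mol; the gap between the two, counted as the methoxy member's barrier less the cyanomethyl member's, changes from +6.7 kcal/mol to +6.2 kcal/mol, by 0.5 kcal/mol.

Among 72 counted pairs that 93 reactions of the class form, a gap moves by 0.2 kcal/mol in the median where a barrier moves by 0.3 kcal/mol (sizes alone), and by 0.4 kcal/mol or less in eight pairs of ten; among the 62 pairs with a called gap at M06-2X/def2-TZVP the order is the same at ωB97M-V/def2-TZVP for 59, the other way round for none and too close to call for 3; the count takes in this pair too.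

As for a further pair of this class, what the gap is at M06-2X/def2-TZVP serves as the estimate at ωB97M-V/def2-TZVP, and eight of ten stay within 0.4 kcal/mol of that; a single barrier moves further, though by less than twice as much: 0.3 kcal/mol in the median against 0.2 kcal/mol; these numbers are on the change of level alone, not on how true either level is.

Here the gap moves by 0.5 kcal/mol, which is beyond the allowance of 0.4 kcal/mol; the pair's order holds: the cyanomethyl member has the lower barrier at M06-2X/def2-TZVP and at ωB97M-V/def2-TZVP.

How often such an estimate holds was counted on some computed cases of the class; for further cases it may hold less often.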